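`N#Cc1ccc(-[n:7]2[n:3][n:6][c:5](C(F)(F)F)[n:2]2)cc1`

I start with what is drawn. A phenyl ring with a cyano group sits on N7, and a trifluoromethyl group sits on C5, in `N#Cc1ccc(-[n:7]2[n:3][n:6][c:5](C(F)(F)F)[n:2]2)cc1>>N#Cc1ccc([N-:7][N+:2]#[C:5]C(F)(F)F)cc1.[N:3]#[N:6]`. N2 lies between N7 and C5. The tetrazole ring has five atoms. Two ring bonds must break: C5-N6 and N7-N3. N3 and N6 leave as dinitrogen. On the right, N2 is triply bonded to C5. N7 carries the formal negative charge there, and N2 carries the formal positive one. The cyano group and the trifluoromethyl group keep all their bonds. I commit to that reading.

The step drawn here, read from left to right, is a loss of dinitrogen from a 2,5-disubstituted tetrazole to a nitrile imine.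

I stay blind for a moment and ask what a forecaster expected from these structures alone. The forecaster reasoned that the main cost should come from giving up the aromatic ring. It reasoned that both ring bonds would be stretched before the triple bond of dinitrogen was complete. The forecaster thought the cyanophenyl group should spread the charge on N7 and ease the saddle point. It reasoned that tetrazoles of this kind should lose dinitrogen only with considerable heating. The forecaster expected the products to lie above the tetrazole in electronic energy. It reasoned that the nitrile imine should be a high-energy dipole, and that the lost ring should outweigh the stable dinitrogen.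

Now I need an energy. Unless something else is named, an energy here is an electronic energy at ωB97M-V/def2-TZVP on geometries from B3LYP-D3(BJ)/def2-SVP in the gas phase, and a barrier is counted from the reactant at its lowest located minimum.

The calculation gives a 46.9 kcal/mol barrier in electronic energy above the reactant at its lowest located minimum at ωB97M-V/def2-TZVP//B3LYP-D3(BJ)/def2-SVP in the gas phase. On that climb, the blind forecast of 40.0 kcal/mol for the barrier in electronic energy above the reactant at its lowest located minimum at ωB97M-V/def2-TZVP//B3LYP-D3(BJ)/def2-SVP in the gas phase came out 6.9 kcal/mol too low.

Next I change only the level and compare the same structures. With the saddle point and the minima on both sides kept as optimised at B3LYP-D3(BJ)/def2-SVP, the barrier in electronic energy above the reactant at its lowest located minimum in the gas phase comes to 38.4 kcal/mol at B3LYP-D3(BJ)/def2-SVP, 35.1 kcal/mol at B3LYP-D3(BJ)/def2-TZVP, 45.9 kcal/mol at M06-2X/def2-TZVP, 46.2 kcal/mol at ωB97X-D/6-311+G(d,p) and 46.9 kcal/mol at ωB97M-V/def2-TZVP.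

I take the shifts one by one. In electronic energy in the gas phase, the change from B3LYP-D3(BJ)/def2-SVP to B3LYP-D3(BJ)/def2-TZVP//B3LYP-D3(BJ)/def2-SVP lowers the barrier, counted from the reactant at its lowest located minimum, by 3.3 kcal/mol. Against the same reference, in electronic energy in the gas phase, the change from B3LYP-D3(BJ)/def2-SVP to M06-2X/def2-TZVP//B3LYP-D3(BJ)/def2-SVP raises the barrier, counted from the reactant at its lowest located minimum, by 7.5 kcal/mol. One further shift remains: in electronic energy in the gas phase, the change from B3LYP-D3(BJ)/def2-SVP to ωB97X-D/6-311+G(d,p)//B3LYP-D3(BJ)/def2-SVP raises the barrier, counted from the reactant at its lowest located minimum, by 7.8 kcal/mol.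

Solvent comes next. Going from the gas phase to a conductor-like polarizable continuum model of toluene at B3LYP-D3(BJ)/def2-SVP, in electronic energy, raises the barrier, counted from the reactant at its lowest located minimum, by 1.3 kcal/mol. With the other model of that solvent, going from the gas phase to the SMD (solvation model based on density) continuum model of toluene at B3LYP-D3(BJ)/def2-SVP, in electronic energy, raises the barrier, counted from the reactant at its lowest located minimum, by 2.1 kcal/mol. In the second solvent, going from the gas phase to a conductor-like polarizable continuum model of acetonitrile at B3LYP-D3(BJ)/def2-SVP, in electronic energy, raises the barrier, counted from the reactant at its lowest located minimum, by 2.3 kcal/mol. Its other model completes the set: going from the gas phase to the SMD (solvation model based on density) continuum model of acetonitrile at B3LYP-D3(BJ)/def2-SVP, in electronic energy, raises the barrier, counted from the reactant at its lowest located minimum, by 3.6 kcal/mol.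

Now I follow the step to its end. The path shows a 20.3 kcal/mol reaction energy in electronic energy between the minima at the two ends of the path at ωB97M-V/def2-TZVP//B3LYP-D3(BJ)/def2-SVP in the gas phase. The same path shows a 17.9 kcal/mol reaction energy in electronic energy between the minima at the two ends of the path at B3LYP-D3(BJ)/def2-SVP in the gas phase. The step shows a 21.7 kcal/mol reaction energy in electronic energy between the separate, relaxed molecules of the two sides at ωB97M-V/def2-TZVP//B3LYP-D3(BJ)/def2-SVP in the gas phase. The blind forecast of 25.0 kcal/mol for the reaction energy in electronic energy between the separate, relaxed molecules of the two sides at ωB97M-V/def2-TZVP//B3LYP-D3(BJ)/def2-SVP in the gas phase came out 3.3 kcal/mol too high.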